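`Cl/[CH:8]=[CH:5]/[CH:7]=[CH2:2].COC(=O)[C:6](Cl)=[CH2:4]`

On seeing the structures, the forecaster thought of a ring closure in which the four-carbon chain of one molecule would meet the carbon-carbon double bond of the other in a single transition state. The forecaster reasoned that the ester group and the chlorine on C6 would draw electron density out of that double bond, so that C4 should be the more electrophilic carbon. It reasoned that the chlorine on C8 would act as a weak donor, and that the greater nucleophilic character should therefore sit at C2. The forecaster judged the pairing drawn here, C2 with C6 and C8 with C4, to be the electronically mismatched one. To the forecaster, that mismatch and the cost of turning the relaxed chain into its s-cis form should both add to the barrier. For the geometry, the forecaster expected unequal forming bonds. The bond to C6 should be the longer, the forecaster argued, since C6 carries two substituents and was thought to be the less electrophilic end. The bond to the open methylene carbon C4 should be the shorter. The forecaster pictured both distances as lying between a finished single bond and van der Waals contact, and it reasoned that the transition state would therefore stand midway along the path.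

The drawn reaction is `Cl/[CH:8]=[CH:5]/[CH:7]=[CH2:2].COC(=O)[C:6](Cl)=[CH2:4]>>COC(=O)[C@@:6]1(Cl)[CH2:2][CH:7]=[CH:5][C@H:8](Cl)[CH2:4]1`. In what follows, partner A is `[CH2:2]=[CH:7]/[CH:5]=[CH:8]/Cl`, which bears C2, C5, C7 and C8, and partner B is `[CH2:4]=[C:6](Cl)C(=O)OC`, which bears C4 and C6. As drawn, C2-C6 forms and C8-C4 forms, which closes a six-membered carbon ring in the product `COC(=O)[C@@:6]1(Cl)[CH2:2][CH:7]=[CH:5][C@H:8](Cl)[CH2:4]1`. C7-C5 rises to a double bond. C2-C7, C5-C8 and C6-C4 each drop to a single bond. In the calculation the path has a single stage, and the reacting atoms make a ring of six atoms at an exo transition state, with the ester carbonyl group s-cis to the reacting C6-C4 double bond.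

Geometry comes before energy. The optimised saddle point has C2-C6 measuring 2.41 Å at the transition state. The forecast of 2.35 Å for C2-C6 is 0.06 Å shorter than the calculated value and counts as a hit. The other contact appears as C8-C4 measuring 2.11 Å. On this second distance, the forecast of 2.15 Å for C8-C4 is 0.04 Å longer than the calculated value and counts as a hit. The product end of the path has C2-C6 measuring 1.54 Å at the product end of the path and C8-C4 measuring 1.54 Å.

For the energies a convention is needed: the level is ωB97M-V/def2-TZVP//B3LYP-D3(BJ)/def2-SVP in the gas phase and the energies are given in electronic energy, unless something else is named; a barrier is counted from the separated molecules. A decomposition is available at the level of the geometry, where the 19.7 kcal/mol of electronic energy to distort partner A, the 10.5 kcal/mol of electronic energy to distort partner B and the electronic interaction energy of -18.6 kcal/mol between them add up to the barrier of 11.6 kcal/mol in electronic energy above the separated molecules at B3LYP-D3(BJ)/def2-SVP in the gas phase. The single-point treatment yields a barrier in electronic energy above the separated molecules at ωB97M-V/def2-TZVP//B3LYP-D3(BJ)/def2-SVP in the gas phase that comes to 18.3 kcal/mol. As to the height of the barrier, the blind forecast of 21.0 kcal/mol for the barrier in electronic energy above the separated molecules at ωB97M-V/def2-TZVP//B3LYP-D3(BJ)/def2-SVP in the gas phase lies 2.7 kcal/mol over the calculated value. The ring closure as a whole has a -49.7 kcal/mol reaction energy in electronic energy between the separate, relaxed molecules of the two sides at ωB97M-V/def2-TZVP//B3LYP-D3(BJ)/def2-SVP in the gas phase.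

What remains is the place of the saddle point along the path, which is read from bond orders; charges are IAO charges and bond orders are Wiberg bond orders in the IAO basis, at B3LYP-D3(BJ)/def2-SVP. For the forming bonds, C2-C6 stands at 27% of its change in bond order at the transition state and C8-C4 stands at 43% of its change in bond order. On average the two forming bonds stand at 35% of their change in bond order. Regarding the position, the blind forecast that the transition state would be central does not hold: the transition state is early.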